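Which bonds change in the step `C[CH:2](C[CH:1]=[O:4])[C:9](=O)[NH2:3]>>C[CH:2]1C[CH:1]1[OH:4].O=[C:9]=[NH:3]`, and where does its barrier stand among the steps of its class?

The bonds to be made are C2-C1 and O4-H3, and the bonds to be broken are C2-C9 and N3-H3. The steps classed with this one are steps that start from one molecule, taken from a public data set and computed anew; they share one pattern of bonds with it: a carbon-carbon bond forms, a hydrogen-oxygen bond forms, a carbon-carbon bond breaks, a hydrogen-nitrogen bond breaks, a carbon-nitrogen single bond becomes a double bond and a carbon-oxygen double bond becomes a single bond. The class takes in which changing bonds share an atom and leaves out all else in a structure; in size the members go up to 10 non-hydrogen atoms.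

The reactant `C[CH:2](C[CH:1]=[O:4])[C:9]([NH2:3])=O` is one open chain with an aldehyde at one end and a primary amide at the other. C1 is the aldehyde carbon, double-bonded to O4 and joined through a methylene carbon to C2. C2 bears a methyl group, a hydrogen and the amide carbon C9. C9 carries the carbonyl oxygen and N3, and N3 carries two hydrogens, one of them H3. In the same step C9-N3 rises to a double bond and C1-O4 drops to a single bond. At the saddle point the reacting atoms form a ring of six atoms. New in `C[CH:2]1C[CH:1]1[OH:4]` is a three-membered ring of C1, C2 and the methylene carbon, with C1 now bearing a hydroxyl group made of O4 and the former H3. The second product, `[NH:3]=[C:9]=O`, is isocyanic acid: C9 is double-bonded to N3 and to its oxygen, and N3 now bears one hydrogen.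

Gas phase, electronic energies, barriers from the minimum at the reactant end of the path; the geometries come from B3LYP-D3(BJ)/def2-SVP. +2.8 kcal/mol: by so much this step's barrier moves from B3LYP-D3(BJ)/def2-SVP, 66.3 kcal/mol, to ωB97M-V/def2-TZVP, 69.1 kcal/mol. Its class, 60 steps computed alike, has a median of +4.8 kcal/mol for that change, with eight of ten from +2.3 kcal/mol to +8.0 kcal/mol: this step lies inside that span. The barrier at ωB97M-V/def2-TZVP of a next step computed alike is estimated by its barrier at B3LYP-D3(BJ)/def2-SVP with the class's median added, give or take 3.2 kcal/mol: eight of ten or more of the counted steps lay inside. Left as it stands, this step's 66.3 kcal/mol at B3LYP-D3(BJ)/def2-SVP lies 2.8 kcal/mol from its barrier at ωB97M-V/def2-TZVP; the sum with the median, 71.1 kcal/mol, is 2.0 kcal/mol off, within the allowance. This step is itself among the 60 steps counted.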